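`Oc1n[nH:8][cH:1][cH:6]1`

Question: for the shift of H1 from C1 to C6 in `Oc1cc[nH]n1`, how high is the barrier at each level applied to it, and by how much does each level move the number?

Answer. Start with the structures as drawn. The reactant `Oc1n[nH:8][cH:1][cH:6]1` is a five-membered ring holding two adjacent nitrogen atoms and three carbon atoms. C1 carries H1 and sits between N8, which bears a hydrogen of its own, and C6, which also bears one hydrogen. The other neighbour of C6 is the ring carbon that carries the hydroxyl group, and that carbon is bonded to the second nitrogen. In the product `OC1=N[NH+:8]=[C-:1][CH2:6]1` the former H1 stands on C6. C6 then holds two hydrogens, C1 holds none and is drawn with a negative formal charge, and N8 is drawn with a positive one.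

The bookkeeping of bonds is short. C1-H1 breaks and C6-H1 forms. The ring itself stays closed, and the hydroxyl group and the hydrogen on N8 remain where they were. H1 travels between two carbons that are bonded to each other, so at the saddle point the reacting atoms C1, H1 and C6 form a ring of three atoms.

Two things are open. How high is the climb to this saddle point? What does the product cost against the reactant? Before any energy, the convention: the level is B3LYP-D3(BJ)/def2-SVP in the gas phase and the energies are given in electronic energy, unless something else is named; a barrier is counted from the minimum at the reactant end of the path.

For the geometry's own level the calculation gives a barrier of 68.6 kcal/mol in electronic energy above the minimum at the reactant end of the path at B3LYP-D3(BJ)/def2-SVP in the gas phase. The same functional with its correction term left off gives a barrier of 68.5 kcal/mol in electronic energy above the minimum at the reactant end of the path at B3LYP/def2-SVP//B3LYP-D3(BJ)/def2-SVP in the gas phase. The next functional, with its own basis set, gives a barrier of 67.8 kcal/mol in electronic energy above the minimum at the reactant end of the path at M06-2X/def2-TZVP//B3LYP-D3(BJ)/def2-SVP in the gas phase. The third functional gives a barrier of 66.3 kcal/mol in electronic energy above the minimum at the reactant end of the path at ωB97M-V/def2-TZVP//B3LYP-D3(BJ)/def2-SVP in the gas phase.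

Now the cost of the product. The calculation gives a reaction energy of 48.1 kcal/mol in electronic energy between the minima at the two ends of the path at B3LYP-D3(BJ)/def2-SVP in the gas phase. The other levels follow in the same order, beginning with a reaction energy of 48.1 kcal/mol in electronic energy between the minima at the two ends of the path at B3LYP/def2-SVP//B3LYP-D3(BJ)/def2-SVP in the gas phase. Then comes a reaction energy of 47.1 kcal/mol in electronic energy between the minima at the two ends of the path at M06-2X/def2-TZVP//B3LYP-D3(BJ)/def2-SVP in the gas phase. The series closes with a reaction energy of 44.5 kcal/mol in electronic energy between the minima at the two ends of the path at ωB97M-V/def2-TZVP//B3LYP-D3(BJ)/def2-SVP in the gas phase.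

What remains is how much the barrier moves against the geometry's own level, one level at a time. According to the calculation, going from B3LYP-D3(BJ)/def2-SVP to B3LYP/def2-SVP//B3LYP-D3(BJ)/def2-SVP, in electronic energy in the gas phase, moves the barrier, counted from the minimum at the reactant end of the path, by 0.1 kcal/mol, which counts as about the same. For the second comparison, going from B3LYP-D3(BJ)/def2-SVP to M06-2X/def2-TZVP//B3LYP-D3(BJ)/def2-SVP, in electronic energy in the gas phase, moves the barrier, counted from the minimum at the reactant end of the path, by 0.8 kcal/mol, which counts as about the same. For the third, going from B3LYP-D3(BJ)/def2-SVP to ωB97M-V/def2-TZVP//B3LYP-D3(BJ)/def2-SVP, in electronic energy in the gas phase, lowers the barrier, counted from the minimum at the reactant end of the path, by 2.2 kcal/mol.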